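What happens, bond by bond, in the step `O=[C:7]1[CH2:6][C@:5](c2ccccc2)(C2CCC2)[O:4]1>>O=[C:7]=[O:4].c1ccc([C:5](C2CCC2)=[CH2:6])cc1`, how high is its barrier, and in what sequence do the ring bonds go?

The answer begins with the drawn reactant. C5 carries a phenyl group and a cyclobutyl group, and it is bonded to the ring oxygen O4 and to the methylene carbon C6. C6 is bonded to C7, the carbonyl carbon, and C7 is bonded to O4 as well. The reactant is a lactone with a four-membered ring. The phenyl group and the cyclobutyl group stay whole on both sides of the arrow, and no atom bears a formal charge on either side.

Comparing the two sides, two ring bonds break: C5-O4 and C6-C7. C6-C5 rises to a double bond in the alkene, with the phenyl and cyclobutyl groups on C5 and a methylene end at C6. O4-C7 rises to a double bond in carbon dioxide, with C7 between the two oxygens.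

The step drawn here, read from left to right, is a loss of carbon dioxide from a beta-lactone ([2+2] cycloreversion to an alkene).

The forecaster reasoned that the substitution at C5 would decide which bond leads. Stretching C5-O4 would place developing positive charge on a tertiary, benzylic carbon. The phenyl ring should delocalize that charge. The oxygen attached to the carbonyl carbon could carry negative charge in a carboxylate-like fragment. C6-C7 joins a methylene carbon to a carbonyl carbon. Cleavage of that bond alone would give far less stabilized fragments. The forecaster expected C5-O4 to stretch ahead of C6-C7 at the transition state, and it reasoned that the carbon-carbon bond would break later. The forecaster assumed that no intermediate would form, and it concluded that the path would run in one stage. The forecaster judged that charge separation would be needed before the second bond gave way. It expected the transition state to lie roughly midway along the path. The forecaster reasoned that the benzylic and tertiary character of C5 would lower the barrier relative to an unsubstituted lactone, and it guessed a value for the barrier from the structures.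

The calculation now takes over. The level is B3LYP-D3(BJ)/def2-SVP in the gas phase and the energies are given in electronic energy, unless something else is named; a barrier is counted from the minimum at the reactant end of the path. By bond order is meant the Wiberg bond order in the IAO basis.

What to follow along the path is the pair of breaking ring bonds and the energy that goes with them. 4% into the stretch of the path in which the bonds change, the electronic energy at B3LYP-D3(BJ)/def2-SVP in the gas phase stands at 9.1 kcal/mol above the minimum at the reactant end of the path; C6-C7 is 1.51 Å long (bond order 0.94), C5-O4 is 1.67 Å long (0.77).

The question of sequence comes next: do the two breaking bonds change together or one after the other? C5-O4 reaches half of its change at 36% of the stretch of the path in which the bonds change, and C6-C7 reaches half of its change at 64% of that stretch. As for the sequence, the blind forecast that C5-O4 would change before C6-C7 along the path holds: along the path C5-O4 changes before C6-C7.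

Where does the transition state lie? The transition state lies at 55% of the stretch of the path in which the bonds change. C5-O4 is further along than C6-C7 at the transition state. The blind forecast that the transition state would be central holds: judged by how far the bond changes have come, the transition state is central.

How high is that saddle point? The calculation gives a barrier of 30.6 kcal/mol in electronic energy above the minimum at the reactant end of the path at B3LYP-D3(BJ)/def2-SVP in the gas phase. Beside it stands a barrier of 36.6 kcal/mol in electronic energy above the minimum at the reactant end of the path at ωB97M-V/def2-TZVP//B3LYP-D3(BJ)/def2-SVP in the gas phase. On the height: the blind forecast of 32.0 kcal/mol for the barrier in electronic energy above the minimum at the reactant end of the path at B3LYP-D3(BJ)/def2-SVP in the gas phase was 1.4 kcal/mol too high, which counts as a hit.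

The shape of the whole path comes next. The blind forecast that the path would run in one stage holds: the path runs in one stage.

The same two ring bonds are the ones to inspect at the transition state. 55% into the stretch of the path in which the bonds change, the electronic energy at B3LYP-D3(BJ)/def2-SVP in the gas phase stands at 30.6 kcal/mol above the minimum at the reactant end of the path; C6-C7 is 1.72 Å long (bond order 0.65), C5-O4 is 2.25 Å long (0.14). At 55% of that stretch the path is not yet at its end: the energy there lies 44.2 kcal/mol above the minimum at the product end of the path. Next comes a -13.6 kcal/mol reaction energy in electronic energy between the minima at the two ends of the path at B3LYP-D3(BJ)/def2-SVP in the gas phase.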